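How high is the barrier for `CC[C:5](C(=O)OC)=[N+:4]=[N-:9].FC(F)[C:3]#[CH:8]>>CC[C@:5]1(C(=O)OC)[N:4]=[N:9][C:3](C(F)F)=[CH:8]1`, and how far does that number differ from level to level?

Start with the bonds. C5-C8 and N9-C3 are the two bonds that form, and they join the two molecules at both ends. In the same step C5-N4 drops to a single bond and C8-C3 drops to a double bond. C5 carries the ethyl group and the ester group, C3 carries the difluoromethyl group, and C8 carries its hydrogen. The step drawn here, read from left to right, is a 1,3-dipolar cycloaddition of a diazo compound to an alkyne. At the saddle point the reacting atoms form a ring of five atoms. That saddle point and the minima on both sides were optimised at B3LYP-D3(BJ)/def2-SVP, and every other level named below is a single point on those geometries.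

How high does the saddle point stand, and how much energy separates the two sides? Energies are given in electronic energy at B3LYP-D3(BJ)/def2-SVP in the gas phase and a barrier is counted from the separated molecules, unless something else is named. The calculation arrives at a barrier that comes to 10.5 kcal/mol in electronic energy above the separated molecules at B3LYP-D3(BJ)/def2-SVP in the gas phase. Beside it stands a -49.1 kcal/mol reaction energy in electronic energy between the separate, relaxed molecules of the two sides at B3LYP-D3(BJ)/def2-SVP in the gas phase.

What do the other levels make of these structures? The first single point brings a barrier that comes to 12.4 kcal/mol in electronic energy above the separated molecules at M06-2X/6-31G(d)//B3LYP-D3(BJ)/def2-SVP in the gas phase. For the whole step it brings a -54.6 kcal/mol reaction energy in electronic energy between the separate, relaxed molecules of the two sides at M06-2X/6-31G(d)//B3LYP-D3(BJ)/def2-SVP in the gas phase. From B3LYP-D3(BJ)/def2-SVP to M06-2X/6-31G(d)//B3LYP-D3(BJ)/def2-SVP the barrier, counted from the separated molecules, rises by 1.9 kcal/mol; both barriers are in electronic energy in the gas phase.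

Now take a second functional, with its own basis set. Here the step has a barrier that comes to 13.8 kcal/mol in electronic energy above the separated molecules at ωB97M-V/def2-TZVP//B3LYP-D3(BJ)/def2-SVP in the gas phase. Its two ends are separated by a -52.0 kcal/mol reaction energy in electronic energy between the separate, relaxed molecules of the two sides at ωB97M-V/def2-TZVP//B3LYP-D3(BJ)/def2-SVP in the gas phase. From B3LYP-D3(BJ)/def2-SVP to ωB97M-V/def2-TZVP//B3LYP-D3(BJ)/def2-SVP the barrier, counted from the separated molecules, rises by 3.3 kcal/mol; both barriers are in electronic energy in the gas phase.

Three single points remain. They share one functional and differ in basis set, so we can walk through them one basis set after another. The first of them yields a barrier that comes to 13.5 kcal/mol in electronic energy above the separated molecules at ωB97X-D/def2-SVP//B3LYP-D3(BJ)/def2-SVP in the gas phase. Its counterpart for the two ends is a -55.6 kcal/mol reaction energy in electronic energy between the separate, relaxed molecules of the two sides at ωB97X-D/def2-SVP//B3LYP-D3(BJ)/def2-SVP in the gas phase. From B3LYP-D3(BJ)/def2-SVP to ωB97X-D/def2-SVP//B3LYP-D3(BJ)/def2-SVP the barrier, counted from the separated molecules, rises by 3.0 kcal/mol; both barriers are in electronic energy in the gas phase.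

Change the basis set once, and the step shows a barrier that comes to 14.5 kcal/mol in electronic energy above the separated molecules at ωB97X-D/6-311+G(d,p)//B3LYP-D3(BJ)/def2-SVP in the gas phase. The two ends then stand apart by a -51.8 kcal/mol reaction energy in electronic energy between the separate, relaxed molecules of the two sides at ωB97X-D/6-311+G(d,p)//B3LYP-D3(BJ)/def2-SVP in the gas phase. From B3LYP-D3(BJ)/def2-SVP to ωB97X-D/6-311+G(d,p)//B3LYP-D3(BJ)/def2-SVP the barrier, counted from the separated molecules, rises by 4.0 kcal/mol; both barriers are in electronic energy in the gas phase.

What does the remaining basis set give? The answer is a barrier that comes to 16.5 kcal/mol in electronic energy above the separated molecules at ωB97X-D/def2-TZVP//B3LYP-D3(BJ)/def2-SVP in the gas phase. With it comes a -49.3 kcal/mol reaction energy in electronic energy between the separate, relaxed molecules of the two sides at ωB97X-D/def2-TZVP//B3LYP-D3(BJ)/def2-SVP in the gas phase. From B3LYP-D3(BJ)/def2-SVP to ωB97X-D/def2-TZVP//B3LYP-D3(BJ)/def2-SVP the barrier, counted from the separated molecules, rises by 6.0 kcal/mol; both barriers are in electronic energy in the gas phase.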